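`COC[S:4]C.Fc1c(F)c(F)c([C:7](=[O:3])[O:2][OH:8])c(F)c1F`

I start with the drawn atoms. S4 carries a methyl group and a methoxymethyl group. The ether oxygen of that second group stands one carbon away from S4. O8 is the outer oxygen of a peroxy group, bonded to O2 and to H8. O2 sits on the carbonyl carbon C7, and C7 also bears O3 and a ring with five fluorine atoms.

I write the step down: `COC[S:4]C.Fc1c(F)c(F)c([C:7](=[O:3])[O:2][OH:8])c(F)c1F>>COC[S@@:4](C)=[O:8].Fc1c(F)c(F)c([C:7]([OH:3])=[O:2])c(F)c1F`.

As drawn, from left to right, this step is an oxidation of a sulfide or thiophene at sulfur by a peracid.

Now the bonds. S4-O8 forms. O8-O2 breaks. O8-H8 breaks, and H8-O3 forms. O2-C7 rises to a double bond, and C7-O3 drops to a single bond. So H8 moves onto O3, and the leaving fragment is the carboxylic acid.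

How high is the climb? The forecaster reasoned that the sulfur was a good nucleophile. The forecaster thought the ether oxygen would dampen it a little. The five fluorine atoms should weaken the peroxide bond and should make the proton transfer to O3 easy. The forecaster concluded that the barrier would be low. How far down does the step go? The forecaster argued that a weak oxygen-oxygen bond would give way to a very strong sulfur-oxygen bond. It thought that trade would be strongly downhill.

I need an energy now. Barriers are counted from the separated molecules; unless something else is named they are given in electronic energy, in the gas phase, at ωB97M-V/def2-TZVP//B3LYP-D3(BJ)/def2-SVP. The calculation gives a barrier of 13.4 kcal/mol in electronic energy above the separated molecules at ωB97M-V/def2-TZVP//B3LYP-D3(BJ)/def2-SVP in the gas phase. The blind forecast of 10.0 kcal/mol for the barrier in electronic energy above the separated molecules at ωB97M-V/def2-TZVP//B3LYP-D3(BJ)/def2-SVP in the gas phase came out 3.4 kcal/mol too low.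

That barrier is bare electronic energy. I move to the next kind of energy and get a barrier of 13.0 kcal/mol in electronic energy with zero-point energy above the separated molecules at ωB97M-V/def2-TZVP//B3LYP-D3(BJ)/def2-SVP in the gas phase. One kind further I find a barrier of 13.3 kcal/mol in enthalpy above the separated molecules at ωB97M-V/def2-TZVP//B3LYP-D3(BJ)/def2-SVP in the gas phase.

The free energy of activation is the gap in Gibbs free energy between the saddle point and the separated molecules, at a given temperature and standard state. I now read a barrier of 23.0 kcal/mol in free energy (harmonic, 1 atm) above the separated molecules at ωB97M-V/def2-TZVP//B3LYP-D3(BJ)/def2-SVP in the gas phase. I then look at a barrier of 25.6 kcal/mol in free energy (low modes after Grimme, 1 atm) above the separated molecules at ωB97M-V/def2-TZVP//B3LYP-D3(BJ)/def2-SVP in the gas phase. The standard state is the last thing I vary. Here I see a barrier of 21.1 kcal/mol in free energy (harmonic, 1 M) above the separated molecules at ωB97M-V/def2-TZVP//B3LYP-D3(BJ)/def2-SVP in the gas phase. Beside it stands a barrier of 23.7 kcal/mol in free energy (low modes after Grimme, 1 M) above the separated molecules at ωB97M-V/def2-TZVP//B3LYP-D3(BJ)/def2-SVP in the gas phase.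

Now the level of theory. I keep the geometries and change the method. Keeping the structures of the saddle point and of the minima on both sides as B3LYP-D3(BJ)/def2-SVP gave them, the barrier in electronic energy above the separated molecules in the gas phase is 2.4 kcal/mol at B3LYP-D3(BJ)/def2-SVP, 16.4 kcal/mol at M06-2X/def2-TZVP, 6.4 kcal/mol at PBE0-D3(BJ)/def2-SVP and 13.4 kcal/mol at ωB97M-V/def2-TZVP. Going from B3LYP-D3(BJ)/def2-SVP to M06-2X/def2-TZVP//B3LYP-D3(BJ)/def2-SVP, in electronic energy in the gas phase, raises the barrier, counted from the separated molecules, by 14.0 kcal/mol. Going from B3LYP-D3(BJ)/def2-SVP to PBE0-D3(BJ)/def2-SVP//B3LYP-D3(BJ)/def2-SVP, in electronic energy in the gas phase, raises the barrier, counted from the separated molecules, by 4.0 kcal/mol.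

Where does the step lead? The path ends with a reaction energy in electronic energy between the minima at the two ends of the path at ωB97M-V/def2-TZVP//B3LYP-D3(BJ)/def2-SVP in the gas phase that comes to -51.6 kcal/mol. The same path also gives a reaction energy in electronic energy between the minima at the two ends of the path at B3LYP-D3(BJ)/def2-SVP in the gas phase that comes to -40.8 kcal/mol. The separated sides give a reaction energy in electronic energy between the separate, relaxed molecules of the two sides at ωB97M-V/def2-TZVP//B3LYP-D3(BJ)/def2-SVP in the gas phase that comes to -42.7 kcal/mol. The blind forecast of -58.0 kcal/mol for the reaction energy in electronic energy between the separate, relaxed molecules of the two sides at ωB97M-V/def2-TZVP//B3LYP-D3(BJ)/def2-SVP in the gas phase came out 15.3 kcal/mol too low.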